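Trust nothing yet; read the drawing. The reaction as drawn is `C[C:7](C)=[S+:9][O-:6].C1COC([C:3]#[CH:1])O1>>C[C:7]1(C)[S:9][O:6][CH:1]=[C:3]1C1OCCO1`. The step drawn here, read from left to right, is a 1,3-dipolar cycloaddition of a sulfine (a thiocarbonyl oxide) to an alkyne.

At the reactant end of the path stand two separate molecules. The sulfine `C[C:7](C)=[S+:9][O-:6]` has two methyl groups on C7, a double bond from C7 to S9, and a bond from S9 to O6; S9 bears a formal positive charge and O6 a formal negative one. The alkyne `[CH:1]#[C:3]C1OCCO1` has a triple bond between C3 and C1; C1 carries one hydrogen, and C3 carries a five-membered ring with two oxygen atoms.

Now check the right-hand side, atom by atom. Two bonds form: C7-C3 and O6-C1. C7-S9 drops to a single bond. C3-C1 is drawn triple on the left and double on the right. The formal charges on S9 and O6 are gone. In the drawn product, O6 is bonded to S9 and C1, C1 keeps its hydrogen, and C7 holds S9, C3 and its two methyl groups. C7, S9, O6, C1 and C3 make up one new five-membered ring, and the ring with two oxygen atoms stays on C3.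

The drawing ends there, and it says nothing about the path between its two sides. A sceptic asks for the terms of any figure: energies are given in electronic energy at B3LYP-D3(BJ)/def2-SVP in the gas phase, unless something else is named, and a barrier is counted from the complex of the two partners. And for the bonds, the bond orders are of Wiberg's kind, in the IAO basis.

How far apart do C7 and C3 stand, and O6 and C1, at a point on the climb? 24% into the stretch of the path in which the bonds change, the electronic energy at B3LYP-D3(BJ)/def2-SVP in the gas phase stands at 18.4 kcal/mol above the complex of the two partners; C7-C3 is 2.48 Å long (bond order 0.15), O6-C1 is 2.20 Å long (0.19).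

Where, then, does the transition state lie? The transition state lies at 38% of the stretch of the path in which the bonds change.

How high is that summit? The calculation finds a barrier in electronic energy above the complex of the two partners at B3LYP-D3(BJ)/def2-SVP in the gas phase that comes to 20.7 kcal/mol. Beside it stands a barrier in electronic energy above the complex of the two partners at ωB97M-V/def2-TZVP//B3LYP-D3(BJ)/def2-SVP in the gas phase that comes to 28.3 kcal/mol.

And how far have the forming bonds C7-C3 and O6-C1 come at that summit? The two forming bonds have made 31% of their change in bond order at the transition state, on average: by that measure (under 40% early, over 60% late) it is early; where it lies on the way, in per cent of the stretch, is another measure. The path has a single stage.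

Further along the stretch, how long are C7-C3 and O6-C1? 96% into the stretch of the path in which the bonds change, the electronic energy at B3LYP-D3(BJ)/def2-SVP in the gas phase stands at 33.2 kcal/mol below the complex of the two partners; C7-C3 is 1.68 Å long (bond order 0.91), O6-C1 is 1.41 Å long (1.03). Note that the point at 96% of that stretch is not the path's end: its energy stands 20.5 kcal/mol above the minimum at the product end of the path. The step as a whole has a reaction energy in electronic energy between the minima at the two ends of the path at B3LYP-D3(BJ)/def2-SVP in the gas phase that comes to -53.7 kcal/mol. A basis as small as def2-SVP describes oxidised sulfur poorly. This step's reaction energy is better taken from ωB97M-V/def2-TZVP, which on the same geometries gives -44.7 kcal/mol.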